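`O=[c:2]1[o:3][n:9][c:5](-[c:1]2ccccc2Cl)[o:8]1>>O=[C:2]=[O:3].Clc1cccc[c:1]1[N:9]=[C:5]=[O:8]`

`O=[c:2]1[o:3][n:9][c:5](-[c:1]2ccccn2)[o:8]1>>O=[C:2]=[O:3].c1cc[c:1]([N:9]=[C:5]=[O:8])nc1`

One class holds both reactions shown: taken from left to right as drawn, either one is a loss of carbon dioxide from a dioxazolone to an isocyanate (the Lossen type).

Both reactions start from the same five-membered dioxazolone ring, which bears a carbonyl oxygen and one six-membered ring as substituent. Around the ring the atoms run C2, O3, N9, C5, O8 and back to C2; the carbonyl oxygen stands on C2, and the substituent is joined to C5 through its ring atom C1. The right-hand side of each reaction holds two molecules: carbon dioxide, in which C2 is bonded to O3 and to the carbonyl oxygen, and an isocyanate with the chain C1, N9, C5, O8. The new bond is C1-N9. The bonds C1-C5, N9-O3 and C2-O8 break. C5-O8 and O3-C2 each rise to a double bond. The one changed group is the substituent, which stands on C5 on the left-hand side and on N9 on the right-hand side, so its atom C1 is itself an atom whose bonds change. In the 2-chlorophenyl member the chlorine stands on the ring carbon next to C1. In the 2-pyridyl member the ring nitrogen is itself bonded to C1.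

Both reaction energies are defined alike: the difference between the separate, relaxed molecules of the two sides, with the left-hand side subtracted; the structures of reactants and products were optimised once, at B3LYP-D3(BJ)/def2-SVP, and both levels use them; lower means more negative or less positive, and a lower member is named only where the two differ by more than 1.0 kcal/mol; only the level changes; the reaction energies stay electronic and in the gas phase.

For the reaction energy at B3LYP-D3(BJ)/def2-SVP the calculation returns -46.0 kcal/mol for the 2-chlorophenyl member and -47.1 kcal/mol for the 2-pyridyl member; the difference comes to 1.1 kcal/mol, and the lower value belongs to the 2-pyridyl member.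

The 2-chlorophenyl member has a reaction energy of -43.0 kcal/mol at ωB97M-V/def2-TZVP, the 2-pyridyl member one of -44.5 kcal/mol; the two differ by 1.5 kcal/mol, with the 2-pyridyl member the lower.

The difference, the 2-pyridyl member's reaction energy less the 2-chlorophenyl member's, is itself a reaction energy: that of a formal exchange, the 2-pyridyl member's reaction run forwards and the 2-chlorophenyl member's run backwards.

As the level changes, the 2-chlorophenyl member's reaction energy shifts by +3.0 kcal/mol, the 2-pyridyl member's by +2.6 kcal/mol; the difference reads -1.1 kcal/mol at B3LYP-D3(BJ)/def2-SVP and -1.5 kcal/mol at ωB97M-V/def2-TZVP and so changes by 0.4 kcal/mol.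

In this class, where 269 pairs of 190 reactions are counted, a reaction energy shifts by 3.2 kcal/mol in the median, a difference by 0.2 kcal/mol (sizes only); eight in ten differences change by 0.4 kcal/mol at most; ranking is possible at B3LYP-D3(BJ)/def2-SVP for 104 pairs: at ωB97M-V/def2-TZVP the ranking comes out the same in 98, opposite in none, too close to call in 6; this pair is part of that count.

In the case of one more pair from this class, the difference at B3LYP-D3(BJ)/def2-SVP is kept as the estimate at ωB97M-V/def2-TZVP, with 0.4 kcal/mol either way covering eight cases out of ten; the ranking is kept in 98 of 104 ranked pairs; one reaction energy alone shifts by 3.2 kcal/mol in the median, at least double the 0.2 kcal/mol of a difference; what is measured is the change of level, not the error of either level.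

The rule, applied to this pair, misses by 0.4 kcal/mol, within the 0.4 kcal/mol allowed; the 2-pyridyl member stays the lower member, at B3LYP-D3(BJ)/def2-SVP and at ωB97M-V/def2-TZVP.

How often such an estimate holds was counted on some computed cases of the class; for further cases it may hold less often.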